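`FC(F)[C:9]#[N+:6][N-:4][CH:3]=[CH2:1]`

What has to be made and broken among C9, N6, N4, C3 and C1 in `FC(F)[C:9]#[N+:6][N-:4][CH:3]=[CH2:1]>>FC(F)[C:9]1=[N:6][N:4]=[CH:3][CH2:1]1`? The step drawn here, read from left to right, is a 1,5-electrocyclisation of an N-vinyl nitrile imine.

What is the reactant? It is an open chain with two formal charges. A vinyl group stands on N4, which carries the negative charge, and N6 carries the positive charge and a triple bond to C9.

What is the product? It is a neutral five-membered ring of three carbon atoms and two adjacent nitrogen atoms.

Which bonds change? C9-C1 forms, and no bond breaks. C3-C1 drops to a single bond. N4-C3 rises to a double bond. C9-N6 is triple on the left and double on the right.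

What sits at the two atoms of the new bond? C1 is the methylene end of the vinyl group, with two hydrogens. C9 bears the difluoromethyl group and no hydrogen.

Both levels are run on one set of geometries, from B3LYP-D3(BJ)/def2-SVP; reaction energies are differences between the reactant and the product, each at its lowest located minimum; the energies are electronic, in the gas phase. At B3LYP-D3(BJ)/def2-SVP this step's reaction energy is -41.8 kcal/mol; at ωB97M-V/def2-TZVP it is -53.9 kcal/mol: a shift of -12.1 kcal/mol. In this class, with 133 steps counted, the shift has its median at -11.2 kcal/mol; -12.4 kcal/mol to -10.3 kcal/mol holds eight of ten; this step, one of those counted, lies inside that span. For a further step in this class, the estimate of the reaction energy at ωB97M-V/def2-TZVP is the value at B3LYP-D3(BJ)/def2-SVP less 11.2 kcal/mol; the margin is 1.2 kcal/mol, as far as that span reaches from the median; it is the shift's spread that the margin measures: how near either level comes to the true value is another matter. For this step the rule yields -41.8 kcal/mol less 11.2 kcal/mol, that is -53.0 kcal/mol, against -53.9 kcal/mol at ωB97M-V/def2-TZVP; the difference, 0.9 kcal/mol, is inside the margin.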